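The forecaster reasoned that this is an intramolecular addition in which a nitrogen swings onto an imine carbon. Let us put the structures on the board and follow that thought. We start from `[H]/N=[C:7](\[N:3]=[CH:6]/C)[N:4](C)N` and we end at `[H]/N=[C:7]1\[N-:3][C@@H:6](C)[N@@+:4]1(C)N`. As drawn, N4 carries a methyl group and an amino group and sits on C7. C7 is also joined to N3, and N3 is doubly bonded to C6, which carries a methyl group. The new bond N4-C6 forms, and C6-N3 drops to a single bond. The ring that results counts four atoms: C7, N3, C6 and N4. In the drawn product N3 carries a formal negative charge and N4 a formal positive one.

What did the forecaster make of this? The forecaster argued that the lone pair on N4 would already be shared with the neighbouring carbon-nitrogen double bond, so that N4 should be a poor nucleophile. It reasoned that C6 would be only a middling electrophile. The forecaster thought that separated charges with no solvent around them should be costly, and that the small ring should cost energy as well. The forecaster assumed that the chain would have to twist before N4 could reach C6. From all this a high barrier was expected. The forecaster inferred that the transition state should look like the product, with the forming bond expected to be already short.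

Now we turn to the calculation, beginning with geometry. At the saddle point the calculation gives an N4-C6 distance of 1.97 Å at the transition state, and the closed ring shows an N4-C6 distance of 1.56 Å at the product end of the path. To speak about bonding we need a convention: charges are IAO charges and bond orders are Wiberg bond orders in the IAO basis, at B3LYP-D3(BJ)/def2-SVP. Around the ring the calculation gives N4-C6 with a bond order of 0.47 at the transition state and C6-N3 with a bond order of 1.33. The other two ring bonds appear as N4-C7 with a bond order of 0.85 and C7-N3 with a bond order of 1.30. As a measure of progress, N4-C6 stands at 55% of its change in bond order. As for the course of events, along the path the bonds change in one stage.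

How is charge distributed over the two atoms that join? The calculation gives N4 with a charge of -0.10 e at the reactant end of the path and C6 with a charge of 0.07 e. At the saddle point we find N4 with a charge of -0.04 e at the transition state and C6 with a charge of 0.18 e.

Next come the energies, and again a convention is needed: energies are given in electronic energy at ωB97M-V/def2-TZVP//B3LYP-D3(BJ)/def2-SVP in the gas phase, unless something else is named, and a barrier is counted from the minimum at the reactant end of the path. For the climb, the same saddle point gives a barrier in electronic energy above the minimum at the reactant end of the path in the gas phase of 42.6 kcal/mol at B3LYP-D3(BJ)/def2-SVP, 43.2 kcal/mol at M06-2X/def2-TZVP and 42.1 kcal/mol at ωB97M-V/def2-TZVP. For the whole step the calculation gives a reaction energy of 28.5 kcal/mol in electronic energy between the minima at the two ends of the path at ωB97M-V/def2-TZVP//B3LYP-D3(BJ)/def2-SVP in the gas phase.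

We can now go through the items one by one. On the height of the barrier: the blind forecast of 38.0 kcal/mol for the barrier in electronic energy above the minimum at the reactant end of the path at ωB97M-V/def2-TZVP//B3LYP-D3(BJ)/def2-SVP in the gas phase came out 4.1 kcal/mol too low. On the forming bond: the blind forecast of 1.75 Å for N4-C6 at the transition state came out 0.22 Å too short. On the position of the saddle point along the path: the blind forecast that the transition state would be late does not hold: this is a central transition state.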